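A student asks: when `C[N:3]=[N+:6]=[N-:2]` meets `CC(=O)O[CH:1]=[C:8](C)C`, which way round do the two molecules join, and how high is each barrier?

Let us start with what the drawings show, before any energy comes in. In the azide, N3 carries the methyl group, N6 is the central nitrogen and N2 is the bare terminal nitrogen. On the other partner, C1 and C8 are joined by the double bond. C1 carries the acetoxy group and one hydrogen, and C8 carries two methyl groups. Each end of the azide can go to either carbon, so two pairings exist.

In the pairing `C[N:3]=[N+:6]=[N-:2].CC(=O)O[CH:1]=[C:8](C)C>>CC(=O)O[C@H:1]1[N:2]=[N:6][N:3](C)[C:8]1(C)C`, N3-C8 forms and N2-C1 forms, giving `CC(=O)O[C@H]1N=NN(C)C1(C)C`. This is the methyl-bearing carbon at substituted nitrogen path: the carbon with the two methyl groups is bonded to the methylated nitrogen. In the other pairing, `C[N:3]=[N+:6]=[N-:2].CC(=O)O[CH:1]=[C:8](C)C>>CC(=O)O[C@@H:1]1[N:3](C)[N:6]=[N:2][C:8]1(C)C`, N3-C1 forms and N2-C8 forms, giving `CC(=O)O[C@@H:1]1[N:3](C)[N:6]=[N:2][C:8]1(C)C`. This is the methyl-bearing carbon at terminal nitrogen path: C8 is bonded to the bare N2, and the acetoxy carbon C1 is bonded to the methylated N3. In both paths C8-C1 drops to a single bond, and so does N3-N6. Both transition states have the reacting atoms in a ring of five atoms.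

What can one reason from these drawings alone? Here is how a forecaster argued from the structures, with no numbers at hand. The forecaster reasoned that the oxygen on C1 would push electron density through the double bond onto C8. It reasoned that C8 would be the nucleophilic end of the alkene and that the azide would be the electron-poorer partner. The forecaster thought that the azide would accept mainly at N2. The forecaster expected that C8 would join N2 and that C1 would join N3. The forecaster argued that the other pairing would bring the methyl group on N3 into contact with the two methyl groups on C8. It judged that both arguments would point the same way. The forecaster expected that the methyl-bearing carbon at terminal nitrogen path would have the lower barrier and that the gap would be clear.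

What follows is electronic energy at ωB97M-V/def2-TZVP on geometries from B3LYP-D3(BJ)/def2-SVP in the gas phase wherever nothing else is named, with each barrier counted from the separated molecules. The blind forecast that the methyl-bearing carbon at terminal nitrogen path would have the lower barrier holds: the barrier in electronic energy above the separated molecules at ωB97M-V/def2-TZVP//B3LYP-D3(BJ)/def2-SVP in the gas phase on the methyl-bearing carbon at substituted nitrogen path, 22.3 kcal/mol, is higher than that on the methyl-bearing carbon at terminal nitrogen path, 19.8 kcal/mol. On the size of the separation, the blind forecast of 3.5 kcal/mol for the gap by which the methyl-bearing carbon at terminal nitrogen path would lie below the other, both barriers taken in electronic energy above the separated molecules at ωB97M-V/def2-TZVP//B3LYP-D3(BJ)/def2-SVP in the gas phase, came out 1.0 kcal/mol too large, which counts as a hit.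

Set side by side in the calculation, the barrier in electronic energy above the separated molecules at ωB97M-V/def2-TZVP//B3LYP-D3(BJ)/def2-SVP in the gas phase of the methyl-bearing carbon at terminal nitrogen path lies 2.5 kcal/mol below that of the methyl-bearing carbon at substituted nitrogen path. The methyl-bearing carbon at terminal nitrogen path is favoured over the methyl-bearing carbon at substituted nitrogen path, of the paths computed.

What do the transition states themselves look like? One convention is needed for that. Charges are IAO charges and bond orders are Wiberg bond orders in the IAO basis, at B3LYP-D3(BJ)/def2-SVP. Ask next where each transition state stands between the two molecules and the ring: the transition state is early in both paths. Then compare the forming bonds and the nitrogens: the two paths are about the same in the mean share of their change in bond order that the two forming bonds have made, the charge on N3, the charge on N2 and the synchronicity, all at the transition state.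

The two alkene carbons are worth a look as well. Read them in each transition state in the same way, taking the partner of N3 and then the partner of N2. Where N3 meets C8, the calculation has C8 with a charge of 0.05 e at the transition state of the methyl-bearing carbon at substituted nitrogen path beside C1 with a charge of 0.02 e. Where N3 meets C1, it has C1 with a charge of 0.06 e at the transition state of the methyl-bearing carbon at terminal nitrogen path beside C8 with a charge of 0.01 e.

Now leave the transition states and go all the way to the ring. The reaction energy in electronic energy between the separate, relaxed molecules of the two sides at ωB97M-V/def2-TZVP//B3LYP-D3(BJ)/def2-SVP in the gas phase on the methyl-bearing carbon at substituted nitrogen path, -32.4 kcal/mol, is higher than that on the methyl-bearing carbon at terminal nitrogen path, -37.1 kcal/mol. For a second reading of the barriers, the barrier in electronic energy above the separated molecules at B3LYP-D3(BJ)/def2-SVP in the gas phase on the methyl-bearing carbon at substituted nitrogen path, 16.3 kcal/mol, is higher than that on the methyl-bearing carbon at terminal nitrogen path, 13.7 kcal/mol.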